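`c1(Oc2ccc(OC)cc2)cc[c:5]([cH:7]c1)[N:3]([CH2:1]c1ccccc1)[C:2]([CH2:6]Cl)=[O:4]`

The part that moves is the bond C2-N3, and your question was what it takes to turn it. Here is the whole molecule: `c1(Oc2ccc(OC)cc2)cc[c:5]([cH:7]c1)[N:3]([CH2:1]c1ccccc1)[C:2]([CH2:6]Cl)=[O:4]`. The motion is a turn around the carbon-nitrogen bond of an N-aryl amide. Read the drawing outward from that bond. C2 carries the carbonyl oxygen O4 and the carbon C6, which bears a chlorine atom. N3 carries C1, the methylene carbon of a benzyl group, and C5, a member of an aromatic ring. That ring continues through C7, and opposite C5 it holds an ether oxygen leading to a second aromatic ring, which bears a methoxy group. OrbMol v2 (a neural network potential) produced both geometries and energies.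

The drawing leaves several things open. Which group stands beside O4 at each end of the turn? Where do C1 and C5 lie at the top? Does the turning bond stretch on the way up, and does N3 keep its arrangement of bonds? Does the ring on N3 change its tilt, and does anything on the carbonyl side follow along? What does the climb cost in each direction?

Take the two ends of the motion first. At the outset C1 stands on the side of O4, and at the finish C5 does. Now follow the torsions that track the turn. The torsion angle O4-C2-N3-C1 is about 0° at the outset, 69° at the top and about 180° at the finish. The dihedral angle O4-C2-N3-C5 reads -67° at the top, against about -170° at the outset and about -5° at the finish. At the top C1 and C5 straddle the carbonyl plane and lean toward O4.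

Look next at the turning bond and at its nitrogen. At the outset C2-N3 is 1.36 Å, at the top 1.43 Å, at the finish 1.36 Å. The total of the bond angles around N3 is 359° at the outset, about 345° at the top and 360° at the finish. The neighbouring bonds on C2 belong in the same reading. At the outset C2-O4 is 1.22 Å, at the top 1.20 Å, at the finish 1.22 Å. C2-C6 is 1.52 Å at the outset, 1.51 Å at the top and 1.52 Å at the finish. Then come the two groups that travel with the bond. At the outset the tilt about C5-N3, counted from flat, is about 85°, at the top about 90°, at the finish about 85°. The group joined through C2-C6 turns as well.

Now the cost. Gas-phase electronic energy is meant, measured from the first minimum. The turn takes a 20.4 kcal/mol barrier. The barrier comes from one initial conformer. Counted from the start, the final form is 4.4 kcal/mol higher. The potential approximates ωB97M-V/def2-TZVPD. Returning from the final form, the molecule meets a barrier of 16.0 kcal/mol for the way back. Only one of the two paths over the top was calculated.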